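`O=C[C:1]([CH:7]=[CH2:3])=[CH2:2].FC(F)[CH:9]=[O:5]`

What happens to the barrier and to the transition state of this ring closure when the difluoromethyl group on C9 is exchanged for a 2-chlorophenyl group?

The diene `O=C[C:1]([CH:7]=[CH2:3])=[CH2:2]` carries a formyl group on C1, next to its end atom C2, and its other end atom is C3. The partner is an aldehyde whose carbon C9 bears the group that varies: a difluoromethyl group in `FC(F)[CH:9]=[O:5]`, a 2-chlorophenyl group in `Clc1ccccc1[CH:9]=[O:5]`, with the chlorine on the ring carbon next to the point of attachment. The change sits directly on an atom that gains a bond, with O5 as its neighbour. The difluoromethyl member is drawn as `O=C[C:1]([CH:7]=[CH2:3])=[CH2:2].FC(F)[CH:9]=[O:5]>>O=C[C:1]1=[CH:7][CH2:3][C@H:9](C(F)F)[O:5][CH2:2]1`, the 2-chlorophenyl member as `O=C[C:1]([CH:7]=[CH2:3])=[CH2:2].Clc1ccccc1[CH:9]=[O:5]>>O=C[C:1]1=[CH:7][CH2:3][C@@H:9](c2ccccc2Cl)[O:5][CH2:2]1`. In each, C3-C9 forms, C2-O5 forms, C1-C7 rises to a double bond and C1-C2, C3-C7 and C9-O5 drop to single bonds, closing a ring of six atoms.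

The forecaster argued that the decisive factor would be the electrophilicity of the aldehyde. The difluoromethyl group should pull density from the carbonyl and make C9 markedly more electrophilic. The forecaster assumed conjugation of the 2-chlorophenyl group with the carbonyl, and it expected part of that conjugation to be lost at the transition state. The forecaster judged that C9 would be far less electrophilic in that aldehyde. The forecaster concluded that the difluoromethyl member would have the lower barrier, and it also guessed the size of the gap.

Energies are given in electronic energy at ωB97M-V/def2-TZVP//B3LYP-D3(BJ)/def2-SVP in the gas phase and a barrier is counted from the separated molecules, unless something else is named. The blind forecast that the difluoromethyl member would have the lower barrier holds: the barrier in electronic energy above the separated molecules at ωB97M-V/def2-TZVP//B3LYP-D3(BJ)/def2-SVP in the gas phase for the difluoromethyl member, 16.8 kcal/mol, is lower than that for the 2-chlorophenyl member, 19.0 kcal/mol. On the size of the gap, the blind forecast of 5.0 kcal/mol for the gap by which the difluoromethyl member would lie below the other, both barriers taken in electronic energy above the separated molecules at ωB97M-V/def2-TZVP//B3LYP-D3(BJ)/def2-SVP in the gas phase, came out 2.8 kcal/mol too large. Across the exchange on C9, the barrier in electronic energy above the separated molecules at ωB97M-V/def2-TZVP//B3LYP-D3(BJ)/def2-SVP in the gas phase of the difluoromethyl member lies 2.2 kcal/mol below that of the 2-chlorophenyl member.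

In each member the reacting atoms form a ring of six atoms at the transition state, and the shape is endo. The bond to look at next is C3-C9, whose carbon C9 bears the varied group, then C2-O5, then the charges on the reacting atoms. The bond orders are of Wiberg's kind, in the IAO basis and the charges are IAO charges, at B3LYP-D3(BJ)/def2-SVP. For these bonds and atoms, the two members are about the same in the mean share of their change in bond order that the two forming bonds have made, the charge on C3, the charge on C2, the charge on C9, the charge on O5 and the synchronicity, all at the transition state. As for the place of the saddle point on the path, the transition state is central in both members.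

Where the step ends, the reaction energy in electronic energy between the separate, relaxed molecules of the two sides at ωB97M-V/def2-TZVP//B3LYP-D3(BJ)/def2-SVP in the gas phase for the 2-chlorophenyl member, -30.5 kcal/mol, is higher than that for the difluoromethyl member, -37.6 kcal/mol. One further pair of barriers remains: the barrier in electronic energy above the separated molecules at B3LYP-D3(BJ)/def2-SVP in the gas phase for the difluoromethyl member, 11.2 kcal/mol, is lower than that for the 2-chlorophenyl member, 13.5 kcal/mol.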